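In `C[c:9]1[n:1][n:6][cH:4][n:8][n:11]1.CS(=O)(=O)/[CH:2]=[CH:3]/C>>CS(=O)(=O)[C@@H:2]1[C@:9]2(C)[N:1]=[N:6][C@@H:4]([N:8]=[N:11]2)[C@H:3]1C`, the bonds to be made are C9-C2 and C4-C3, and no bond has to be broken outright. As drawn, from left to right, this step is a Diels-Alder reaction of an azine with an alkene. The azine is a six-membered ring of four nitrogen atoms and two carbon atoms, read round the ring as C9, N1, N6, C4, N8, N11. Its two carbons stand opposite each other, each flanked by two nitrogens, and its nitrogens form two bonded pairs, N1-N6 and N11-N8. C9 carries a methyl group and C4 carries a hydrogen. The alkene has C2 and C3 as its doubly bonded carbons, each with one hydrogen. C2 carries a methylsulfonyl group, attached through sulfur, and C3 carries a methyl group; these two groups are drawn trans across C2-C3. The new bonds join the ring carbons to the alkene carbons in one particular pairing: the methyl-bearing C9 bonds to the sulfonyl-bearing C2, and the hydrogen-bearing C4 bonds to the methyl-bearing C3. C9-N1, C9-N11, N8-C4 and N6-C4 each drops to a single bond. N1-N6 and N11-N8 each rises to a double bond, and C2-C3 drops to a single bond. The product is bicyclic, with C9 and C4 as bridgeheads linked by three two-atom bridges: N1-N6, N11-N8 and C2-C3. Each nitrogen bridge closes a six-membered ring with C2 and C3. C9 now bears its methyl group, N1, N11 and C2, and C4 bears its hydrogen, N6, N8 and C3. B3LYP-D3(BJ)/def2-SVP, gas phase, for energies, geometries and harmonic frequencies alike; in this class two molecules meet at the saddle point, and both barriers count from the separated molecules. Zero-point energy is what a molecule's vibrations keep at absolute zero; a barrier takes in its change from starting point to saddle point. In electronic energy 11.4 kcal/mol, with zero-point energy 13.2 kcal/mol: this reaction's correction comes to +1.8 kcal/mol. 223 reactions of the class are counted: their median correction is +1.8 kcal/mol, and four of five run from +1.5 kcal/mol to +2.1 kcal/mol. What to try on a further reaction of the class: add 1.8 kcal/mol, allow a margin of 0.3 kcal/mol; at least four cases in five stayed inside that. 11.4 kcal/mol plus 1.8 kcal/mol makes 13.2 kcal/mol; computed: 13.2 kcal/mol; the gap, 0.0 kcal/mol, lies inside the margin.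

How often such an estimate holds was counted on some computed cases of the class; for further cases it may hold less often.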